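`CCC(=O)[CH2:5][c:2]1[n:7][o:8][c:1](=O)[o:4]1`

The question is what the exchange of the propanoyl group on C5 for an isobutyl group does to the barrier of a ring opening and to its transition state.

As drawn, the propanoyl member is `CCC(=O)[CH2:5][c:2]1[n:7][o:8][c:1](=O)[o:4]1` and the isobutyl member is `CC(C)C[CH2:5][c:2]1[n:7][o:8][c:1](=O)[o:4]1`. Each has a five-membered ring. In that ring C2 is joined to N7 and O4, N7 to O8, and O8 and O4 to C1, which also carries a carbonyl oxygen. C5 is a methylene carbon on C2. In the propanoyl member C5 is bonded directly to the carbonyl carbon of the ketone; in the isobutyl member it is bonded to a methylene of the branched chain. The reaction of the propanoyl member is `CCC(=O)[CH2:5][c:2]1[n:7][o:8][c:1](=O)[o:4]1>>CCC(=O)[CH2:5][N:7]=[C:2]=[O:4].O=[C:1]=[O:8]`, and the isobutyl member changes the same bonds. C5-N7 forms, and C5-C2, N7-O8 and C1-O4 break. C1 and O8 leave in carbon dioxide. The varied group stands on C5, an atom that gains one bond and loses one.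

The forecaster reasoned that the electron pair of C5-C2 would move toward N7 through a bridged arrangement as the nitrogen-oxygen bond loosened. It reasoned that the isobutyl chain would give C5 mild electron donation. The forecaster expected the ketone carbonyl to pull electron density out of C5 and to make C5-C2 a poorer donor. The forecaster concluded that the isobutyl member should have the lower barrier and that the propanoyl member should lie above it by a clear margin.

Energies are given in electronic energy at ωB97M-V/def2-TZVP//B3LYP-D3(BJ)/def2-SVP in the gas phase, unless something else is named, and a barrier is counted from the reactant at its lowest located minimum. The blind forecast that the isobutyl member would have the lower barrier does not hold: the barrier in electronic energy above the reactant at its lowest located minimum at ωB97M-V/def2-TZVP//B3LYP-D3(BJ)/def2-SVP in the gas phase for the propanoyl member, 42.1 kcal/mol, is lower than that for the isobutyl member, 43.2 kcal/mol. Now the size of the difference. The blind forecast of 2.5 kcal/mol for the gap by which the isobutyl member would lie below the other, both barriers taken in electronic energy above the reactant at its lowest located minimum at ωB97M-V/def2-TZVP//B3LYP-D3(BJ)/def2-SVP in the gas phase, came out 3.6 kcal/mol too large. In the calculation, the barrier in electronic energy above the reactant at its lowest located minimum at ωB97M-V/def2-TZVP//B3LYP-D3(BJ)/def2-SVP in the gas phase of the isobutyl member lies 1.1 kcal/mol above that of the propanoyl member.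

The transition states come next. The bond orders are of Wiberg's kind, in the IAO basis and the charges are IAO charges, at B3LYP-D3(BJ)/def2-SVP. The transition state is central in both members. The atom that carries the varied group is C5. The charge on C5 at the transition state of the isobutyl member, -0.23 e, is more positive than that at the transition state of the propanoyl member, -0.29 e. By this measure, the forecaster's expectation that the ketone carbonyl would pull electron density out of C5 does not hold. The four bonds and the remaining reacting atoms are taken up in one comparison. The two members are about the same in the C5-N7 distance, the C5-C2 distance, the N7-O8 distance, the C1-O4 distance, the charge on C2, the charge on N7, the charge on O8, the charge on C1 and the charge on O4, all at the transition state.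

How far has each bond come in the propanoyl member? At the transition state of the propanoyl member, N7-O8 is less advanced than C1-O4. N7-O8 in turn stands against the two bonds at C5: at the transition state of the propanoyl member, C5-N7 is less advanced than N7-O8, and at the transition state of the propanoyl member, C5-C2 is less advanced than N7-O8. The isobutyl member is read in the same way, with N7-O8 set against the two bonds at C5: at the transition state of the isobutyl member, N7-O8 is further along than C5-N7, and N7-O8 is further along than C5-C2 at the transition state of the isobutyl member. For C1-O4 in that member, C1-O4 is further along than C5-N7 at the transition state of the isobutyl member, and at the transition state of the isobutyl member, C1-O4 is further along than C5-C2.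

The step ends at the separate products. The reaction energy in electronic energy between the separate, relaxed molecules of the two sides at ωB97M-V/def2-TZVP//B3LYP-D3(BJ)/def2-SVP in the gas phase for the isobutyl member, -35.3 kcal/mol, is higher than that for the propanoyl member, -38.4 kcal/mol. One comparison of the barriers remains. The barrier in electronic energy above the reactant at its lowest located minimum at B3LYP-D3(BJ)/def2-SVP in the gas phase for the propanoyl member, 37.8 kcal/mol, is lower than that for the isobutyl member, 39.2 kcal/mol.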